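`Fc1ccc(C[S@H+:5][SiH2-:9])cc1>>Fc1ccc(C[S:5][SiH3:9])cc1`

`COc1ccccc1C[S@@H+:5][SiH2-:9]>>COc1ccccc1C[S:5][SiH3:9]`

Each of the two reactions drawn here, read from left to right, is a shift of a hydrogen from sulfur to silicon in the Lewis adduct of a silylene with a single thiol molecule, the second half of the insertion into the S-H bond, computed in the gas phase.

The single change between the two structures lies on the aromatic ring: the 4-fluorophenyl member carries a fluorine atom para to the ring carbon that bears the side chain, and the 2-methoxyphenyl member carries a methoxy group ortho to that carbon. The rest of the two drawings is identical. Each reactant has a benzyl group attached through its methylene carbon to S5. This sulfur is three-coordinate, holding the methylene carbon, H5 and Si9, and it bears a formal positive charge. Si9 holds S5 and two hydrogens of its own and bears a formal negative charge. In both members the S5-H5 bond breaks and the Si9-H5 bond forms in the same step. The methylene carbon and ring carbons stand between each changed group and S5, placing the fluorine atom and the methoxy group further off from the reacting atoms, on neither a reacting atom nor a neighbour of one. Each product is a neutral benzyl silyl sulfide: S5 is two-coordinate, linking the methylene carbon to Si9, and Si9 bears three hydrogens, the former H5 among them.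

Electronic energy and the level B3LYP-D3(BJ)/def2-SVP apply to every barrier here; the two barriers have the same kind of zero: the reactant at its lowest located minimum; the energies in both media rest on the geometries optimised in the gas phase; no lower barrier is named where the two lie within 1.0 kcal/mol. In the gas phase one finds a barrier of 15.9 kcal/mol for the 4-fluorophenyl member and of 17.0 kcal/mol for the 2-methoxyphenyl member; the gap is 1.1 kcal/mol, and the lower barrier is the 4-fluorophenyl member's. In a conductor-like polarizable continuum model of toluene the barrier is 18.1 kcal/mol for the 4-fluorophenyl member and 19.0 kcal/mol for the 2-methoxyphenyl member: the two lie 0.9 kcal/mol apart, too close to call. The 4-fluorophenyl member's barrier moves by +2.2 kcal/mol from the gas phase to the conductor-like model of toluene, the 2-methoxyphenyl member's by +2.0 kcal/mol; taken as the 2-methoxyphenyl member's barrier less the 4-fluorophenyl member's, the gap is +1.1 kcal/mol in the gas phase and +0.9 kcal/mol in the conductor-like model of toluene, a move of 0.2 kcal/mol. Across 123 counted pairs of 117 reactions in this class, a barrier's move has a median size of 2.1 kcal/mol, a gap's move one of 0.2 kcal/mol, and eight of ten gaps move by no more than 0.4 kcal/mol; of the 50 pairs with a called gap in the gas phase the order is the same in the conductor-like model of toluene for 43, the other way round for none and too close to call for 7; this pair is one of those counted. When a further pair of the class is taken up, the gap in the conductor-like model of toluene is usually found within 0.4 kcal/mol of the gap in the gas phase; a barrier by itself moves by 2.1 kcal/mol in the median, at least twice as far as a gap (0.2 kcal/mol); how true the continuum model is lies outside these numbers. This pair's gap moves by 0.2 kcal/mol, within the allowance of 0.4 kcal/mol; the pair's order, called in the gas phase, comes too close to call in the conductor-like model of toluene.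

How often such an estimate holds was counted on some computed cases of the class; for further cases it may hold less often.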